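`C/[CH:7]=[C:9](\C)C[C:8]#[C:6]N`

Before any energy is quoted, what has to happen to the bonds? C9-C8 forms and C7-C6 forms. Read off the labelled reaction `C/[CH:7]=[C:9](\C)C[C:8]#[C:6]N>>C[CH:7]1[C:6](N)=[C:8]2C[C:9]21C`: the open chain `C/[CH:7]=[C:9](\C)C[C:8]#[C:6]N` carries an alkene, C7 and C9, and an alkyne, C8 and C6, joined through one methylene group. C6 bears the amino group, and C9 and C7 each bear a methyl group. The double bond C9-C7 drops to a single bond. The triple bond C6-C8 drops to a double bond. The outcome is the bicyclic `C[CH:7]1[C:6](N)=[C:8]2C[C:9]21C`, where the four labelled carbons make a four-membered ring and C9, C8 and the methylene carbon make a three-membered one.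

What does the saddle point look like? The reacting atoms there form a ring of four atoms: C9, C7, C6 and C8.

How high is the climb, and from where is it counted? A number means nothing until that is fixed, and the convention is this: barriers are counted from the minimum at the reactant end of the path; unless something else is named they are given in electronic energy, in the gas phase, at B3LYP-D3(BJ)/def2-SVP. The saddle point and the minima on both sides of it were optimised at that level, and every other level is a single point on those geometries. The calculation gives a 55.6 kcal/mol barrier in electronic energy above the minimum at the reactant end of the path at B3LYP-D3(BJ)/def2-SVP in the gas phase. Where does the path end in energy? The calculation gives a reaction energy in electronic energy between the minima at the two ends of the path at B3LYP-D3(BJ)/def2-SVP in the gas phase that comes to 30.7 kcal/mol.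

How much of that number belongs to the level? Take the neighbouring name next. The calculation gives a 58.6 kcal/mol barrier in electronic energy above the minimum at the reactant end of the path at B3LYP/def2-SVP//B3LYP-D3(BJ)/def2-SVP in the gas phase. As for the difference, set against B3LYP-D3(BJ)/def2-SVP, B3LYP/def2-SVP//B3LYP-D3(BJ)/def2-SVP raises the barrier, counted from the minimum at the reactant end of the path, by 3.0 kcal/mol, both in electronic energy in the gas phase. For the two ends of the path the calculation gives a reaction energy in electronic energy between the minima at the two ends of the path at B3LYP/def2-SVP//B3LYP-D3(BJ)/def2-SVP in the gas phase that comes to 32.8 kcal/mol.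

What does the remaining level say of the same step? Here the calculation gives a 54.4 kcal/mol barrier in electronic energy above the minimum at the reactant end of the path at ωB97M-V/def2-TZVP//B3LYP-D3(BJ)/def2-SVP in the gas phase. For the ends of the path it gives a reaction energy in electronic energy between the minima at the two ends of the path at ωB97M-V/def2-TZVP//B3LYP-D3(BJ)/def2-SVP in the gas phase that comes to 28.3 kcal/mol. And the barrier's move against the geometry's own level? In the calculation, set against B3LYP-D3(BJ)/def2-SVP, ωB97M-V/def2-TZVP//B3LYP-D3(BJ)/def2-SVP lowers the barrier, counted from the minimum at the reactant end of the path, by 1.2 kcal/mol, both in electronic energy in the gas phase.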